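`CC[N-:5]/[N+:8](C)=[N:3]/C.FC(F)(F)[C:2]#[CH:9]>>CC[N:5]1[N:8](C)[N:3](C)[C:2](C(F)(F)F)=[CH:9]1`

`CC[N-:5]/[N+:8](C)=[N:3]/C.FC(F)[C:2]#[CH:9]>>CC[N:5]1[N:8](C)[N:3](C)[C:2](C(F)F)=[CH:9]1`

The two reactions shown share their class: either one, taken from left to right as drawn, is a 1,3-dipolar cycloaddition of an azimine to an alkyne.

Same in both: the left-hand side holds one azimine, with an ethyl group on N5, which carries the negative charge, a methyl group on N8, which carries the positive charge, and a methyl group on N3, with N3 and N8 joined by a double bond. The partner on the left is a terminal alkyne, its triple bond between C2 and C9, with hydrogen on C9. The right-hand side of each is a single neutral molecule, a five-membered ring running N5, N8, N3, C2, C9. Two bonds form in both the trifluoromethyl member and the difluoromethyl member: N3-C2 and N5-C9. No pair of atoms joined on the left comes apart on the right. N3-N8 drops to a single bond, and C2-C9, triple on the left, is the ring's one double bond on the right. The charges on N5 and N8 are gone as drawn. The one changed group sits on C2: a trifluoromethyl group in the trifluoromethyl member, a difluoromethyl group in the difluoromethyl member, where a hydrogen stands in place of one fluorine. C2 is an atom whose bonds change, and the group is directly on it on both sides.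

Either member's reaction energy is a difference between the separate, relaxed molecules of the two sides: right-hand side less left-hand side; gas phase and electronic energy are common to the four reaction energies; a difference of 1.0 kcal/mol or less is too close to call; above that, the lower reaction energy is the more negative or less positive one; reactants and products keep the structures optimised at B3LYP-D3(BJ)/def2-SVP, at whichever level their energy is computed. Taken at B3LYP/def2-SVP, the reaction energy is -53.8 kcal/mol in the trifluoromethyl member's case and -52.2 kcal/mol in the difluoromethyl member's: the trifluoromethyl member is lower in reaction energy by 1.6 kcal/mol. At B3LYP-D3(BJ)/def2-SVP the reaction energy of the trifluoromethyl member is -62.0 kcal/mol and that of the difluoromethyl member -60.5 kcal/mol: a difference of 1.5 kcal/mol, and the trifluoromethyl member lies lower. The difluoromethyl member's reaction energy less the trifluoromethyl member's equals the energy of an exchange on paper, in which the difluoromethyl member's reaction runs forwards and the trifluoromethyl member's backwards. From B3LYP/def2-SVP to B3LYP-D3(BJ)/def2-SVP, -8.2 kcal/mol is the shift of the trifluoromethyl member's reaction energy and -8.3 kcal/mol that of the difluoromethyl member's: the difference goes from +1.6 kcal/mol to +1.5 kcal/mol, a change of 0.1 kcal/mol. For this class the count runs over 590 pairs, which draw on 390 reactions: one reaction energy shifts by 8.0 kcal/mol and a pair's difference by 0.5 kcal/mol (median sizes); in eight pairs out of ten the difference changes by 0.9 kcal/mol at most; ranking is possible at B3LYP/def2-SVP for 477 pairs: at B3LYP-D3(BJ)/def2-SVP the ranking comes out the same in 439, opposite in none, too close to call in 38; this pair is one of the pairs counted for the class. If a pair is a new one of this class, estimate the difference at B3LYP-D3(BJ)/def2-SVP by the one at B3LYP/def2-SVP; eight times out of ten the two lie within 0.9 kcal/mol; the lower member stays the lower in 439 of 477 pairs that can be ranked; single reaction energies are shifted at least twice as much, 8.0 kcal/mol against 0.5 kcal/mol in the median; what is measured is the change of level, not the error of either level. Held against that rule, this pair's difference changes by 0.1 kcal/mol, within the rule's 0.9 kcal/mol; and the trifluoromethyl member keeps the lower reaction energy from B3LYP/def2-SVP to B3LYP-D3(BJ)/def2-SVP.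

How often such an estimate holds was counted on some computed cases of the class; for further cases it may hold less often.

On the same geometries the more reliable ωB97M-V/def2-TZVP gives reaction energies of -60.3 kcal/mol for the trifluoromethyl member and -58.4 kcal/mol for the difluoromethyl member.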